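A: Here is the step as drawn: `Clc1ccc2[nH:1][c:2](=[O:7])c(c(-c3ccc(cc3)F)c2c1)C(/C=C/c1[nH]c2cc(F)c(cc2n1)F)=O.[OH2:5]>>[n:1]1[c:2]([OH:7])c(C(/C=C/c2nc3c([nH]2)cc(c(F)c3)F)=O)c(-c2ccc(cc2)F)c2c1ccc(c2)Cl.[OH2:5]`.

B: What can you read off the two sides?

A: On the left, N1 of the ring bears H1, and its neighbour C2 bears the carbonyl oxygen O7. The water holds H5 on O5. On the right, O7 bears the former H5, O5 bears the former H1, and N1 carries no hydrogen. The ketone chain on the ring carbon next to C2 carries no label.

B: Which bonds change?

A: O7-H5 forms and H1-O5 forms, while N1-H1 breaks and H5-O5 breaks. C2-O7 becomes single. The change drawn is a proton shift from a nitrogen to the oxygen of the carbonyl group beside it, with water carrying the proton.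

B: What would someone make of this from the structures alone?

A: The forecaster saw the drawings, the changing bonds, the method and what was asked, and no number. The forecaster reasoned that one water should bridge N1 and O7 in a cyclic arrangement. It reasoned that the shift without water would be very high in energy, and that the bridge would bring the barrier down.

B: And the free-energy cost of so tight an arrangement?

A: The forecaster judged that tightening it should cost only a small amount of free energy. It expected the loss of zero-point energy in the moving protons to offset part of the electronic barrier.

B: Where should H5 sit at the saddle point?

A: The forecaster reasoned that the carbonyl oxygen should be a good base and that the transfer between the two oxygens should be nearly symmetric. It expected H5 close to the centre between them, slightly past it toward O7. It also expected O7-H5 to be shorter than H5-O5.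

B: What kind of calculation answers that?

A: OrbMol v2 (a neural network potential) provided both geometries and energies. The potential imitates ωB97M-V with def2-TZVPD. A small network taught on like steps at the potential's target DFT level adjusted the electronic energies and left the geometries unchanged. For the energies, values are gas-phase free energy (low modes after Grimme, at 298 K and 1 atm), measured from the complex of both partners.

B: What is the barrier?

A: The step has a barrier of 15.0 kcal/mol. The blind forecast of 15.0 kcal/mol for the barrier was right to the printed digit. The start is one located arrangement of the partners, in one conformer, which need not be the lowest.

B: And between the two sides?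

A: The step comes with a 3.3 kcal/mol reaction energy between the two end minima, the products lying together as one complex.

B: Now the geometry, beginning with H1.

A: Bond orders are Wiberg's, taken from GFN2-xTB. On the nitrogen side we have N1-H1 measuring 1.02 Å in the path's first minimum and N1-H1 measuring 1.26 Å at the saddle point. On the water side we have an H1-O5 length of 0.98 Å in the path's last minimum and H1-O5 measuring 1.24 Å in the transition structure. Around H1 the bonds carry an N1-H1 bond order of 0.43 and an H1-O5 bond order of 0.44. Around H5 they carry an H5-O5 bond order of 0.41 and an O7-H5 bond order of 0.43. The ring carbon and its oxygen show a C2-O7 bond order of 1.35.

B: What are the lengths around H5, beginning on the water side?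

A: The water partner has H5-O5 measuring 0.98 Å in the path's first minimum and H5-O5 measuring 1.24 Å in the transition structure. The guess of 1.25 Å for H5-O5 proved 0.01 Å too long.

B: And on the ring side?

A: The ring oxygen has O7-H5 of length 0.98 Å at the path's end and O7-H5 measuring 1.19 Å in the transition state. The guess of 1.18 Å for O7-H5 ended up 0.01 Å too short. The correction enters the electronic energy only, and the thermal terms are the potential's own.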